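Which bonds have to be made and broken in `CS[C:8](=[S:1])[O:5][C@@H:4]1CC[CH2:2]1>>CS[C:8]([SH:1])=[O:5].C1C[CH:2]=[CH:4]1`?

The step drawn here, read from left to right, is a Chugaev elimination.

Start with the bonds that are made and lost outright: H2-S1 forms, H2-C2 breaks and C4-O5 breaks. Three other bonds change their order in the same step: C2-C4 rises to a double bond, O5-C8 rises to a double bond, and C8-S1 drops to a single bond.

Now look at where these atoms sit in the reactant, `CS[C:8](=[S:1])[O:5][C@@H:4]1CC[CH2:2]1`. It holds a four-membered carbon ring with one oxygen substituent. C4 is the ring carbon that bears O5 and one hydrogen. C2 is its neighbour in the ring, a methylene carbon, and H2 is one of its two hydrogens. The two remaining ring atoms are unlabelled methylene carbons, and none of their bonds is among those that change. O5 links the ring to C8. C8 has three partners: O5, S1 through a double bond, and the sulfur of a methylsulfanyl group. S1 is terminal, bonded to C8 alone. Read along the chain, the atoms run S1, C8, O5, C4, C2, with H2 on C2 at the far end. At the saddle point the reacting atoms H2, S1, C8, O5, C4 and C2 form a ring of six atoms.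

The molecule comes apart into two. `[CH:2]1=[CH:4]CC1` is cyclobutene: the four-membered ring is kept, it now contains a carbon-carbon double bond, and each of C2 and C4 bears one hydrogen. `CS[C:8](=[O:5])[SH:1]` holds the remaining atoms: C8 is now a carbonyl carbon with O5 as its oxygen, and S1 is a thiol sulfur bearing the former H2, beside the unchanged methylsulfanyl group.

Both barriers count from the reactant at its lowest located minimum, at B3LYP-D3(BJ)/def2-SVP, with geometries and harmonic frequencies of that level, as an ideal gas at 298.15 K and 1 atm; in this class one molecule passes through the saddle point. From electronic to Gibbs free energy a barrier adds three changes: zero-point energy, thermal enthalpy, and entropy times minus the temperature. A correction of -5.3 kcal/mol leads from 38.8 kcal/mol in electronic energy to 33.5 kcal/mol in free energy. The entropy term alone comes to -0.6 kcal/mol: a single molecule keeps its translation and nearly all its rotation on the way to the saddle point. 109 reactions counted for the class: a median correction of -4.8 kcal/mol, four in five between -5.9 kcal/mol and -3.2 kcal/mol; here it lies inside that range. What to try on a further reaction of the class: take off 4.8 kcal/mol, allow a margin of 1.6 kcal/mol; at least four cases in five stayed inside that. What the median correction gives here, 34.0 kcal/mol, misses the computed 33.5 kcal/mol by 0.5 kcal/mol: inside the margin.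

How often such an estimate holds was counted on some computed cases of the class; for further cases it may hold less often.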